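The bonds to be made and broken carry their atom labels in the reaction as drawn, `[N-:4]=[N+:3]=[O:9].CC(=O)N(C)C[C:2]#[CH:5]>>CC(=O)N(C)C[c:2]1[o:9][n:3][n:4][cH:5]1`. As drawn, from left to right, this step is a 1,3-dipolar cycloaddition of nitrous oxide to an alkyne.

The first partner, nitrous oxide, is a chain of three atoms, N4, N3 and O9, drawn with a negative formal charge on N4 and a positive formal charge on N3. None of these three atoms carries a substituent. The second partner is a terminal alkyne: C5 bears a hydrogen, and C2 bears a methylene group. That methylene group is joined to an amide nitrogen, which also carries a methyl group and an acetyl group. Two bonds form, O9-C2 and N4-C5, and these join the two ends of the chain to the two alkyne carbons. O9-N3 drops to a single bond. C2-C5, a triple bond in the alkyne, stands as a double bond of the ring in the product. The product is a five-membered ring of O9, N3, N4, C5 and C2, drawn with no formal charges, and its side chain stands on C2, next to O9.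

Every barrier here is an electronic energy at B3LYP-D3(BJ)/def2-SVP; every structure stays as optimised in the gas phase; a solvent model changes the energy alone; the zero of every barrier is the separated molecules. In the gas phase this step's barrier is 21.8 kcal/mol; in a conductor-like polarizable continuum model of toluene it is 22.8 kcal/mol; the shift with the change of medium is +1.0 kcal/mol. Taking the 99 counted steps of the class together, eight of ten shifts lie from +0.8 kcal/mol to +1.3 kcal/mol, around a median of +1.0 kcal/mol; this step is one of the counted; it lies within that span. Should a further step of the class come up, the class's rule gives that step's barrier in the conductor-like model of toluene as the one in the gas phase plus 1.0 kcal/mol, the margin being 0.3 kcal/mol, the farthest that the span runs from its median; the margin takes up the spread of the shift: how near a continuum model comes to a real solvent is another matter. Put to this step, the rule gives 21.8 kcal/mol plus 1.0 kcal/mol, or 22.8 kcal/mol: to the tenth the barrier computed in the conductor-like model of toluene; the barrier in the gas phase, left as it is, lies 1.0 kcal/mol from the value computed in the conductor-like model of toluene.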